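Here is the step as drawn, and you read it for what each reacting atom bears: `C[C:9](=O)[N:3](C)/[C:8](C)=[N:7]/c1cccc(Cl)c1>>C[C:9](=O)[N:7](c1cccc(Cl)c1)/[C:8](C)=[N:3]/C`. The step drawn here, read from left to right, is a 1,3-shift of an acyl group between the two nitrogens of an amidine.

Start at N3 in the reactant. What does it carry? Three groups, all through single bonds: a methyl group, the acetyl group through its carbonyl carbon C9, and the central amidine carbon C8. C8 bears a methyl group of its own and stands between the two nitrogens, singly bonded to N3 and doubly bonded to N7. And N7? Beyond C8 it bears a phenyl ring with a chlorine at the meta position. C9 carries its carbonyl oxygen and a methyl group. So the reactant has one nitrogen with three single bonds and one nitrogen with a double bond.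

How are C9 and N7 related as drawn? C9 is attached to N3, N3 to C8, and C8 to N7, so two atoms, N3 and C8, separate C9 from N7.

Which bonds change? Four of them, all among these four atoms. C9-N3 breaks. C9-N7 forms. N3-C8 rises to a double bond, and C8-N7 drops to a single bond. One bond forms, one breaks, and two change their order. The carbonyl oxygen, the methyl groups and the chlorinated ring keep their bonds as drawn, and reactant and product are made of the same atoms.

What is new in the product? N7 now bears the acetyl group, the ring and C8, all through single bonds, while N3 bears its methyl group and a double bond to C8.

B3LYP-D3(BJ)/def2-SVP, gas phase, for energies, geometries and harmonic frequencies alike; in this class one molecule passes through the saddle point, and both barriers count from the reactant at its lowest located minimum. Vibrations keep half a quantum each even at absolute zero: the zero-point energy; its change on the way to the saddle point goes into the barrier. This reaction's barrier: 30.1 kcal/mol in electronic energy, 28.4 kcal/mol with zero-point energy; the correction is -1.7 kcal/mol. In the 59 reactions counted for this class the median correction is -1.7 kcal/mol, four in five from -2.0 kcal/mol to -1.4 kcal/mol. For a further reaction of the class: its electronic barrier less 1.7 kcal/mol, margin 0.3 kcal/mol: enough in at least four of five counted reactions. Here: 30.1 kcal/mol less 1.7 kcal/mol leaves 28.4 kcal/mol, against 28.4 kcal/mol computed: 0.0 kcal/mol apart, inside the margin.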